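Start with what sits on the reacting atoms in `C[C:5](=O)[O:8]/[C:6](C)=[N:9]/C1CCC1>>C[C:5](=O)[N:9](C1CCC1)[C:6](C)=[O:8]`. The step drawn here, read from left to right, is a Mumm rearrangement. In the starting molecule, C5 is an acetyl carbon: it carries a methyl group and a carbonyl oxygen, and its third partner is O8. O8 bridges C5 and C6. C6 carries a methyl group of its own and is double-bonded to N9. N9 carries a cyclobutyl group, a four-membered carbon ring joined to the nitrogen through one ring carbon. In the product, N9 is bonded to three carbons: C5, C6 and that ring carbon. C5 and C6 are both carbonyl carbons there, each with its methyl group, and N9 holds two acetyl groups. N9-C5 forms and O8-C5 breaks, so the acetyl carbon C5 passes from O8 to N9. C6-O8 rises to a double bond, and C6-N9 drops to a single bond. Barriers are told in electronic energy, at B3LYP-D3(BJ)/def2-SVP; each barrier stands above the reactant at its lowest located minimum; nothing was optimised in a solvent model: the gas-phase geometries are kept, and the energy in such a model is computed on them as they are. From a conductor-like polarizable continuum model of acetonitrile to the SMD (solvation model based on density) continuum model of acetonitrile this step's barrier goes from 16.6 kcal/mol to 16.3 kcal/mol; that makes a shift of -0.3 kcal/mol. Among the steps counted for the class, 155 in all, the shifts centre on a median of -0.5 kcal/mol, with eight of ten inside -0.8 kcal/mol to -0.3 kcal/mol; this step, itself counted, lies at the upper edge of that span. With a further step of the class in view, to get the barrier in the SMD model of acetonitrile, take 0.5 kcal/mol off the one in the conductor-like model of acetonitrile; the margin that goes with the estimate is 0.3 kcal/mol, the span's greatest distance from the median; the margin is on the shift alone, not on how true either model is; at 0.3 kcal/mol the margin is over half of the median's 0.5 kcal/mol: the rule says which way the barrier shifts rather than how far. With this step's own numbers the rule reads 16.6 kcal/mol less 0.5 kcal/mol, or 16.1 kcal/mol; the barrier computed in the SMD model of acetonitrile is 16.3 kcal/mol, so that 0.2 kcal/mol lies between the two, inside the margin; the barrier in the conductor-like model of acetonitrile, left as it is, lies 0.3 kcal/mol from the value computed in the SMD model of acetonitrile.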